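I start with what the forecaster had to go on. It had the drawn structures, the bonds that change, the level and the medium. It had no number from the calculation. I want to walk the same road and then check each stop.

The whole step is `C[N:3]=[CH2:1].C[CH2:4][CH2:2]N>>C/[CH:4]=[CH:2]\N.C[NH:3][CH3:1]`. To fix names, partner A is `C[CH2:4][CH2:2]N`, which bears C2, C4, H2 and H4, and partner B is `[CH2:1]=[N:3]C`, which bears C1 and N3. I read off the drawing what must happen. H2 sits on C2, the carbon that carries the amino group. H4 sits on C4, the neighbouring carbon. The bonds H2-C2 and H4-C4 break. The bonds N3-H2 and C1-H4 form. C2-C4 rises to a double bond. C1-N3 drops to a single bond. The products are `C/[CH:4]=[CH:2]\N` and `C[NH:3][CH3:1]`. The reacting atoms C1, N3, H2, C2, C4 and H4 close a ring of six atoms at the saddle point.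

Now the forecaster's line of thought. The forecaster pictured a cyclic double transfer of hydrogen in one go. It reasoned that the amino group on C2 should ease the loss of H2, since the new double bond would be conjugated with the lone pair of that nitrogen. It thought that trading the double bond of the imine for that of the enamine would cost some energy. With nothing in the cycle to stabilise charge, it expected the barrier to stay high all the same. For the geometry, the forecaster reasoned that H2 would move like a proton toward a basic lone pair, so N3-H2 should already be fairly short. It expected H4 to travel between two carbons in a more hydridic way, and that H4-C4 would be stretched yet still hold on. Seeing bonds made and broken to a like degree around the cycle, it guessed a central transition state.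

I turn to the calculation, geometry first. The optimised saddle point has a single imaginary frequency of 1398i cm-1. On the nitrogen side I find N3-H2 measuring 1.21 Å at the transition state. The forecast of 1.25 Å for N3-H2 was 0.04 Å too long, which counts as a hit. On the carbon side of partner A the structure shows H4-C4 measuring 1.29 Å. For that bond, the forecast of 1.35 Å for H4-C4 was 0.06 Å too long, which counts as a hit. The other two hydrogen contacts complete the ring: C1-H4 measuring 1.48 Å and H2-C2 measuring 1.48 Å.

Next question: how far has each bond come? One convention is needed: by bond order is meant the Wiberg bond order in the IAO basis, by charge the IAO charge, at B3LYP-D3(BJ)/def2-SVP. For the two forming bonds, N3-H2 has made 64% of its change in bond order at the transition state, and C1-H4 has made 40% of its change in bond order. For the two breaking bonds, H2-C2 has made 62% of its change in bond order, and H4-C4 has made 41% of its change in bond order. Across the ring, on average the four forming and breaking bonds stand at 52% of their change in bond order. As to where the saddle point lies on the path, the blind forecast that the transition state would be central holds: the saddle point is central.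

I also ask about charge flow between the two molecules. Here partner A has given up 0.17 e of charge at the transition state.

Energy is what remains. The convention for it: the level is ωB97M-V/def2-TZVP//B3LYP-D3(BJ)/def2-SVP in the gas phase and the energies are given in electronic energy, unless something else is named; a barrier is counted from the separated molecules. The two sides of the equation are linked by a reaction energy of 0.0 kcal/mol in electronic energy between the separate, relaxed molecules of the two sides at ωB97M-V/def2-TZVP//B3LYP-D3(BJ)/def2-SVP in the gas phase. How high is the climb? The computed saddle point stands at a barrier of 51.2 kcal/mol in electronic energy above the separated molecules at ωB97M-V/def2-TZVP//B3LYP-D3(BJ)/def2-SVP in the gas phase. Set against this number, the blind forecast of 38.0 kcal/mol for the barrier in electronic energy above the separated molecules at ωB97M-V/def2-TZVP//B3LYP-D3(BJ)/def2-SVP in the gas phase was 13.2 kcal/mol too low.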